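Cyano member: `N#C[C:2]1=[CH:4][CH:6]=[CH:9]C1.N#C[C:5]#[CH:3]>>N#C[C@:2]12C[C@H:9]([CH:6]=[CH:4]1)[CH:3]=[C:5]2C#N`
Methyl member: `C[C:2]1=[CH:4][CH:6]=[CH:9]C1.N#C[C:5]#[CH:3]>>C[C@:2]12C[C@H:9]([CH:6]=[CH:4]1)[CH:3]=[C:5]2C#N`
Read from left to right, both reactions drawn here are of one class: each is a Diels-Alder reaction with an alkyne as the dienophile.

Same in both reactions: the alkyne is the one partner, with a cyano group on C5 and a hydrogen on C3. The diene in both is a substituted cyclopentadiene, a five-membered ring with double bonds at C2-C4 and C6-C9 and an unlabelled methylene linking C9 back to C2. Two bonds form, C2-C5 and C9-C3, and no bond breaks outright. C2-C4 drops to a single bond, and so does C6-C9. C4-C6 rises to a double bond, and C5-C3 drops to a double bond.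

The one change is the group on C2: a cyano group in the cyano member, a methyl group in the methyl member. That group stands directly on a reacting atom, a diene terminus that gains a bond to C5.

Each product is bicyclic: a six-membered ring of C2, C4, C6, C9, C3 and C5, bridged across C2 and C9 by the methylene. C2 and C9 are the bridgeheads. C2 keeps the varied group, and C9 keeps its hydrogen. The cyano member's product has cyano groups on the neighbouring atoms C2 and C5; the methyl member's has methyl on C2 and cyano on C5.

All barriers here are electronic energies in the gas phase; a gap is called only where it is larger than 1.0 kcal/mol; both members' barriers are counted from the separated molecules; one set of geometries, from B3LYP-D3(BJ)/def2-SVP, serves both levels.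

The cyano member comes to a barrier of 13.5 kcal/mol at B3LYP-D3(BJ)/def2-SVP, the methyl member to one of 7.1 kcal/mol, a gap of 6.4 kcal/mol with the methyl member as the lower.

At ωB97M-V/def2-TZVP the barrier is 20.4 kcal/mol for the cyano member and 15.7 kcal/mol for the methyl member, a gap of 4.7 kcal/mol with the methyl member as the lower.

The change from B3LYP-D3(BJ)/def2-SVP to ωB97M-V/def2-TZVP moves the cyano member's barrier by +6.9 kcal/mol and the methyl member's by +8.6 kcal/mol; with its sign, as the methyl member's barrier less the cyano member's, the gap reads -6.4 kcal/mol and then -4.7 kcal/mol: a move of 1.7 kcal/mol.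

Across 67 counted pairs of 89 reactions in this class, the sizes of the moves have these medians: 5.5 kcal/mol for a barrier, 0.5 kcal/mol for a gap; for eight of ten gaps the move is 0.9 kcal/mol or less; where the gap is called at B3LYP-D3(BJ)/def2-SVP, in 44 pairs, the order holds at ωB97M-V/def2-TZVP in 39, turns in 1 and is too close to call in 4; the count takes in this pair too.

Turning to a further pair of the class, what the gap is at B3LYP-D3(BJ)/def2-SVP serves as the estimate at ωB97M-V/def2-TZVP, and eight of ten stay within 0.9 kcal/mol of that; against a gap's 0.5 kcal/mol, a barrier's own median move is 5.5 kcal/mol: twice as much or more; these numbers are on the change of level alone, not on how true either level is.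

For this pair the gap's move is 1.7 kcal/mol: beyond the 0.9 kcal/mol that covers eight cases of ten; the order of the two holds, with the methyl member the lower at B3LYP-D3(BJ)/def2-SVP as at ωB97M-V/def2-TZVP.

How often such an estimate holds was counted on some computed cases of the class; for further cases it may hold less often.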